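Bonds to make and break, read from the drawing `COC(OC)[C@H:3]([CH:6]=[CH2:2])[N+:1](C)(C)[O-:8]>>COC(OC)/[CH:3]=[CH:6]/[CH2:2][O:8][N:1](C)C`: C2-O8 forms and C3-N1 breaks.

The step drawn here, read from left to right, is a [2,3]-Meisenheimer rearrangement of an allylic amine oxide.

The reactant `[CH2:2]=[CH:6][C@@H:3](C(OC)OC)[N+:1](C)(C)[O-:8]` is overall neutral but carries two formal charges on neighbouring atoms. N1 bears the plus charge and two methyl groups, and O8, bonded to N1 alone, bears the minus charge. N1 is attached to C3, a drawn stereocentre with one hydrogen. C3 also carries a vinyl group, whose double bond joins C6 to the methylene end C2, and a dimethyl acetal carbon with one hydrogen and two methoxy groups. O8 and C2 start unbonded, linked through the chain O8, N1, C3, C6, C2.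

In the product `COC(/[CH:3]=[CH:6]/[CH2:2][O:8][N:1](C)C)OC`, C2-C6 drops to a single bond and C6-C3 rises to a double bond, drawn trans. C2 is now a methylene bearing O8, C3 is an alkene carbon and no longer a stereocentre, and N1 is a neutral nitrogen with no formal charge on it or on O8.

On geometries from B3LYP-D3(BJ)/def2-SVP throughout: electronic energies in the gas phase, with barriers from the reactant at its lowest located minimum. Between M06-2X/def2-TZVP and ωB97M-V/def2-TZVP this step's barrier moves by -0.7 kcal/mol: from 20.6 kcal/mol to 19.9 kcal/mol. In its class the 91 steps computed alike have a median move of -1.5 kcal/mol; eight of ten moves range from -1.9 kcal/mol to +0.1 kcal/mol: this step lies inside that span. Here the allowance outweighs the class's median move, -1.5 kcal/mol; take what M06-2X/def2-TZVP gives for the barrier of a next step computed alike, add the class's median, and the result estimates the ωB97M-V/def2-TZVP barrier within an allowance of 1.6 kcal/mol: of the steps counted, eight of ten or more bear that out. With no median added, this step's two barriers, 20.6 kcal/mol and 19.9 kcal/mol, are 0.7 kcal/mol apart; once the median is added the distance is 0.8 kcal/mol (the sum: 19.1 kcal/mol): within the allowance; on this step the median added makes the miss larger, not smaller. This step belongs to the 91 steps counted.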